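Student: How far along its path does the saddle point of this step lie, and does the step stand with the others of its class?

Tutor: Let us begin at the reactant end of the path, where no bond has started to change, and read the reaction as drawn: `COC(OC)[n:4]1[n:8][c:9](-c2ccccc2)[o:6][c:2]1=O>>COC(OC)[N-:4][N+:8]#[C:9]c1ccccc1.O=[C:2]=[O:6]`. The step drawn here, read from left to right, is a loss of carbon dioxide from a 1,3,4-oxadiazol-2(3H)-one to a nitrile imine.

Take the reactant on its own, `COC(OC)[n:4]1[n:8][c:9](-c2ccccc2)[o:6][c:2]1=O`. It is one ring of five atoms, with two side groups and a carbonyl oxygen on it. Walk round the ring from the nitrogen that carries the side chain: N4 is bonded to N8, N8 to C9, C9 to O6, O6 to C2, and C2 closes the ring back to N4. Drawn with localised bonds, the ring has a double bond between N8 and C9, and the other four ring bonds are single. Outside the ring, C2 carries a carbonyl oxygen, which bears no label. C9 carries a phenyl ring. N4 carries a dimethoxymethyl group: one carbon bearing a hydrogen and two methoxy groups. N8 and O6 carry nothing beyond their two ring neighbours.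

Now the changes. Two bonds break, C9-O6 and N4-C2. Both are ring bonds, and they stand on either side of the link between O6 and C2, so the ring opens into two fragments. One fragment is C2 with its carbonyl oxygen and O6. That is carbon dioxide, `O=[C:2]=[O:6]`, and in it C2-O6 rises to a double bond. The other fragment is the chain of N4, N8 and C9, with the phenyl ring still on C9 and the dimethoxymethyl group still on N4: the nitrile imine `COC([N-:4][N+:8]#[C:9]c1ccccc1)OC`. In this product C9-N8 rises from a double to a triple bond. N8 carries a formal positive charge and N4 a formal negative charge, and the reactant carries no formal charges. So the right-hand side of the reaction has two molecules where the left has one: a chain with separated formal charges at N4 and N8, and neutral carbon dioxide.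

How far a bond has come means the share that it has made of its change in Wiberg bond order between the path's two ends; energies are electronic, at B3LYP-D3(BJ)/def2-SVP, in the gas phase, counted from the minimum at the reactant end of the path. The barrier comes to 52.1 kcal/mol, the reaction energy to +37.4 kcal/mol. The saddle point has C9-O6 at 2.42 Å (bond order 0.13) and N4-C2 at 1.68 Å (bond order 0.60). 68%: so far, on the mean, the two breaking bonds have come at the saddle point; over 44 steps of the class, computed alike, the median is 70%, and the middle eight tenths run from 68% to 70%: this step lies at the lower edge of that span, within a point of its end. Up to a reaction energy of +37.1 kcal/mol, their median, these steps make up the less uphill half, with saddle points at a median of 70%; the other half at 70%: within a point of each other: in this class the two halves do not part; this step is of the more uphill half. Its class beside two others computed alike, in the order of their median reaction energies; each gives that median and the median of how far the bonds have come at the saddle points: 151 steps of the kind a 1,3-dipolar cycloaddition of a nitrile imine to an alkyne: -107.7 kcal/mol, 15%; 32 steps of the kind a 1,3-shift of boron from carbon to oxygen in an alpha-boryl ketone: -14.0 kcal/mol, 52%; this step's own class, 44 steps: +37.1 kcal/mol, 70%. In 98 of every 100 steps of this step's class the bond that stands in C9-O6's place is further along at the saddle point than the one in N4-C2's, in 0 the other way round; in 2 the two are level or no call can be made; in this step C9-O6 is the further along. Within 2 points of the median of this step's class: there lie eight of ten or more of its steps, and so much a next step of the class has to allow for.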